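Let us start with what the forecaster could see, and what not. It had the two drawn structures, `CN[C@H](C)NO` and `CNN[C@H](C)O`, the list of bonds that change, and the name of the method. It had no energy, no length and no geometry from any calculation. You are in the same position for the moment, so read the drawing with me: `C[NH:7][C@H:1](C)[NH:2][OH:9]>>C[NH:7][NH:2][C@H:1](C)[OH:9]`.

What has to happen? C1 carries the methylamino nitrogen N7 and is bonded to N2, which carries the hydroxyl oxygen O9. In the product the two groups have traded places. C1-N7 breaks and N2-O9 breaks. N2-N7 forms and C1-O9 forms. The link between C1 and N2 stands in both drawings. The reacting atoms C1, N7, N2 and O9 make a ring of four atoms at the transition state.

How did the forecast run from there? The forecaster reasoned that two sigma bonds would have to loosen at once before either new bond gained strength. It thought the small ring would align the lone pairs of the migrating atoms poorly with the changing bonds. Against that, the forecaster argued that the weak nitrogen-oxygen bond should take something off the cost. It also expected the lone pairs on both migrating atoms to assist the bridging, and it thought that the methyl groups would give mild help at C1. From this balance it guessed a barrier above those of ordinary polar steps. As two bonds break and two form in one motion, the forecaster concluded that the transition state should be central, with stretched partial bonds from O9 to both C1 and N2.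

Now to the optimised saddle point, beginning with the oxygen. On the side where O9 arrives, the geometry has C1-O9 at 2.06 Å at the transition state, against C1-O9 at 1.41 Å at the product end of the path. For this distance, the blind forecast of 1.95 Å for C1-O9 at the transition state came out 0.11 Å too short, which counts as a hit. And the side that O9 leaves? There you find N2-O9 at 2.09 Å, against N2-O9 at 1.43 Å at the reactant end of the path. The blind forecast of 1.85 Å for N2-O9 at the transition state came out 0.24 Å too short.

How far have the bonds come? A word on conventions: the bond orders are of Wiberg's kind, in the IAO basis and the charges are IAO charges, at B3LYP-D3(BJ)/def2-SVP. Around the oxygen, N2-O9 has made 74% of its change in bond order at the transition state, and C1-O9 has made 25% of its change in bond order. Around N7, N2-N7 has made 58% of its change in bond order, and C1-N7 has made 46% of its change in bond order. Over the whole ring, the four forming and breaking bonds have made 51% of their change in bond order on average. As to where the saddle point lies, the blind forecast that the transition state would be central holds: the saddle point is central.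

How high is it, then? Before any energy, note that what follows is electronic energy at ωB97M-V/def2-TZVP on geometries from B3LYP-D3(BJ)/def2-SVP in the gas phase wherever nothing else is named, with each barrier counted from the minimum at the reactant end of the path. The calculation finds a barrier in electronic energy above the minimum at the reactant end of the path at ωB97M-V/def2-TZVP//B3LYP-D3(BJ)/def2-SVP in the gas phase that comes to 78.5 kcal/mol. On the height, the blind forecast of 52.0 kcal/mol for the barrier in electronic energy above the minimum at the reactant end of the path at ωB97M-V/def2-TZVP//B3LYP-D3(BJ)/def2-SVP in the gas phase came out 26.5 kcal/mol too low.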